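What is the barrier of this step, and which of the numbers quoted for it should I use?

Look at the drawing first: `C/[N+:2]([CH2-:3])=[CH:5]/[C:7](C)=O.CO[C:4](C)=[CH2:1]>>CO[C@:4]1(C)[C@@H:5]([C:7](C)=O)[N:2](C)[CH2:3][CH2:1]1`. C5 carries an acetyl group and a hydrogen, and it stands in a double bond to N2. N2 bears a formal positive charge and a methyl group, and its third neighbour, C3, is a methylene end with a formal negative charge. On the alkene, C4 carries a methoxy group and a methyl group, while C1 is a bare methylene end. Two new bonds form: C5-C4 and C3-C1. The product holds a five-membered ring.

As drawn, from left to right, this step is a 1,3-dipolar cycloaddition of an azomethine ylide to an alkene.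

Here is what a forecaster reasoned from the structures alone. The forecaster reasoned that the methoxy group would make the alkene a poor acceptor. It reasoned that the acetyl group on C5 would make the ylide a weaker donor. Both effects should push the barrier above that of a simple ylide with a bare alkene. The forecaster expected a further cost at C4, where a quaternary center would form beside C5. The forecaster reasoned that trading two pi bonds for two sigma bonds would make the step run downhill. It expected the lost delocalization of the ylide and the lost conjugation of the enol ether to trim that gain. It thought the new quaternary center would trim it further.

To put energies on this step, one convention comes first: the level is ωB97M-V/def2-TZVP//B3LYP-D3(BJ)/def2-SVP in the gas phase, the energies are given in electronic energy and a barrier is counted from the separated molecules, unless something else is named. The calculation gives a 10.0 kcal/mol barrier above the separated molecules, in electronic energy at ωB97M-V/def2-TZVP//B3LYP-D3(BJ)/def2-SVP in the gas phase. The blind forecast of 15.0 kcal/mol for the barrier in electronic energy above the separated molecules at ωB97M-V/def2-TZVP//B3LYP-D3(BJ)/def2-SVP in the gas phase was 5.0 kcal/mol too high.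

That is the barrier in one kind of energy, and the other kinds come in turn, each built on the one before. The first correction gives an 11.4 kcal/mol barrier above the separated molecules, in electronic energy with zero-point energy at ωB97M-V/def2-TZVP//B3LYP-D3(BJ)/def2-SVP in the gas phase. Going from electronic energy to electronic energy with zero-point energy at B3LYP-D3(BJ)/def2-SVP in the gas phase raises the barrier, counted from the separated molecules, by 1.4 kcal/mol.

The enthalpy of activation is the difference in enthalpy between the saddle point and the separated molecules, which is the electronic energy difference with zero-point energy, thermal energy and a pressure-volume term included. That definition brings us to a 10.9 kcal/mol barrier above the separated molecules, in enthalpy at ωB97M-V/def2-TZVP//B3LYP-D3(BJ)/def2-SVP in the gas phase. Going from electronic energy to enthalpy at B3LYP-D3(BJ)/def2-SVP in the gas phase moves the barrier, counted from the separated molecules, by 0.9 kcal/mol: the two values count as about the same.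

Then comes a 24.7 kcal/mol barrier above the separated molecules, in free energy (harmonic, 1 atm) at ωB97M-V/def2-TZVP//B3LYP-D3(BJ)/def2-SVP in the gas phase. Going from electronic energy to free energy (harmonic, 1 atm) at B3LYP-D3(BJ)/def2-SVP in the gas phase raises the barrier, counted from the separated molecules, by 14.7 kcal/mol. The low modes, treated after Grimme, give a 25.1 kcal/mol barrier above the separated molecules, in free energy (low modes after Grimme, 1 atm) at ωB97M-V/def2-TZVP//B3LYP-D3(BJ)/def2-SVP in the gas phase. A change of standard state gives a 22.8 kcal/mol barrier above the separated molecules, in free energy (harmonic, 1 M) at ωB97M-V/def2-TZVP//B3LYP-D3(BJ)/def2-SVP in the gas phase. The same change with the Grimme treatment gives a 23.2 kcal/mol barrier above the separated molecules, in free energy (low modes after Grimme, 1 M) at ωB97M-V/def2-TZVP//B3LYP-D3(BJ)/def2-SVP in the gas phase.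

So each of these is the barrier, provided its kind of energy is named with it. Now to where the step leads.

The path ends with a reaction energy that comes to -43.9 kcal/mol between the minima at the two ends of the path, in electronic energy at ωB97M-V/def2-TZVP//B3LYP-D3(BJ)/def2-SVP in the gas phase. It also comes with a reaction energy that comes to -35.3 kcal/mol between the minima at the two ends of the path, in electronic energy at B3LYP-D3(BJ)/def2-SVP in the gas phase. The step has a reaction energy that comes to -50.2 kcal/mol between the separate, relaxed molecules of the two sides, in electronic energy at ωB97M-V/def2-TZVP//B3LYP-D3(BJ)/def2-SVP in the gas phase. The blind forecast of -36.0 kcal/mol for the reaction energy in electronic energy between the separate, relaxed molecules of the two sides at ωB97M-V/def2-TZVP//B3LYP-D3(BJ)/def2-SVP in the gas phase was 14.2 kcal/mol too high.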